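What sits on the reacting atoms? Read it off the drawing: `FC(F)/[CH:2]=[CH:7]\[O:9][CH2:1][CH:8]=[CH2:3]>>FC(F)[C@H:2]([CH2:3][CH:8]=[CH2:1])[CH:7]=[O:9]`. A difluoromethyl group stands on C2, and the neighbouring carbon C7 carries the oxygen O9; C1 and C3 are both methylene carbons. As drawn, from left to right, this step is a Claisen-type [3,3]-sigmatropic rearrangement of an allyl vinyl or allyl aryl ether, sulfide or amine.

What are you looking at on each side? On the left you have an allyl vinyl ether: O9 links the vinyl carbons C7 and C2 to the allyl chain of C1, C8 and C3. On the right you have an aldehyde with C7 as its carbonyl carbon. C2 is a stereocentre there, bearing the difluoromethyl group, the formyl group and the allyl chain, which ends in the double bond between C8 and C1.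

Which bonds change? C2-C3 forms, and O9-C1 breaks. C7-O9 and C1-C8 each rise to a double bond, while C2-C7 and C8-C3 each drop to a single bond.

The comparison is of electronic energies in the gas phase; a reaction energy is the difference between the reactant and the product, each at its lowest located minimum; one set of geometries, optimised at B3LYP-D3(BJ)/def2-SVP, serves both levels.

For this step the calculation gives a reaction energy of -16.1 kcal/mol at M06-2X/def2-TZVP and of -18.0 kcal/mol at ωB97M-V/def2-TZVP; that is a shift of -1.9 kcal/mol.

For this class (2,197 counted steps), the median shift is -2.6 kcal/mol and eight of ten fall between -3.4 kcal/mol and -1.4 kcal/mol; among those counted, this step lies inside that span.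

On a further step of the class, the estimate of the reaction energy at ωB97M-V/def2-TZVP is the value at M06-2X/def2-TZVP less 2.6 kcal/mol, with a margin of 1.2 kcal/mol (how far the span above reaches from its median); the margin tells how well the one level can stand in for the other in this class, not how accurate either is.

Applied to this step, the rule turns -16.1 kcal/mol into -18.7 kcal/mol (less 2.6 kcal/mol); the value computed at ωB97M-V/def2-TZVP is -18.0 kcal/mol, a gap of 0.7 kcal/mol, inside the margin.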